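Student: In `C=C(C)C(=O)C(C)C`, which bonds change when it splits into `C=CC` and `CC(C)=C=O`, and how high is the barrier?

Read the drawing with its labels before anything else: `C[C:6]([C:4](=O)[CH:7](C)[CH3:5])=[CH2:2]`. The carbonyl carbon C4 has two carbon neighbours. One is C6, which bears a methyl group and a double bond to the methylene carbon C2. The other is C7, the middle carbon of an isopropyl group, bonded to the methyl carbon C5 and to a further methyl group. H5 is one of the hydrogens on C5. Now set the products beside the reactant. C2-H5 forms, C5-H5 breaks and C7-C4 breaks. C7-C5 rises to a double bond, C4-C6 rises to a double bond, and C6-C2 drops to a single bond. The six atoms C2, C6, C4, C7, C5 and H5 make up the ring of the transition state.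

What would one say from the structures alone? A forecaster reasoned that cutting a carbon-carbon single bond while building a ketene should be costly. It reasoned that the methyl groups on C6 and C7 would help only slightly, so it expected a high barrier. The forecaster pictured the hydrogen roughly in the middle of its transfer. It thought that C7-C4 would be strongly stretched as the weak link, and it expected that bond to be further along than C2-H5 at the saddle point.

The saddle point and the energies are the RGD1 data set's: electronic energies at B3LYP-D3/TZVP in the gas phase, each side as the set optimised it, each molecule on its own. The set assigned the saddle point to this reaction with a trained classifier and reports no path followed from it at a DFT level. Bond orders (Wiberg, IAO basis) and IAO charges are ours, at B3LYP-D3(BJ)/def2-SVP on the set's geometries.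

How long are the three bonds in the ring? The optimised saddle point has 1.32 Å for C2-H5 and 1.44 Å for C5-H5 and 2.09 Å for C7-C4 at the transition state. For the new bond to hydrogen, the forecast of 1.40 Å for C2-H5 came out 0.08 Å too long, which counts as a hit. The forecast of 2.10 Å for C7-C4 came out 0.01 Å too long, which counts as a hit.

How far has each bond come? In shares of the change in bond order, C2-H5 has made 54% of its change in bond order, and C7-C4 has made 57% of its change in bond order. As to these two bonds set against each other, the blind forecast that C7-C4 would be further along than C2-H5 at the transition state stays open: the calculation does not settle it. For the two bonds that break, at the transition state, C5-H5 and C7-C4 are about equally far along. The saddle point is central.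

Now the energies. The calculation gives a barrier of 63.6 kcal/mol above the reactant. On that height, the blind forecast of 57.0 kcal/mol for the barrier came out 6.6 kcal/mol too low. Comparing the two sides yields a reaction energy that comes to 28.1 kcal/mol. The way back from propene and the ketene meets a 35.5 kcal/mol reverse barrier above the separate products.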